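Study notes, for later: reading the drawing for what sits at the reacting atoms, `C/[CH:7]=[N+:6](/C)[O-:1].C[C:9](C)=[N:2]CC#N>>C[C@H:7]1[N:6](C)[O:1][C:9](C)(C)[N:2]1CC#N`. On the nitrone, C7 carries one hydrogen and a methyl group and is double-bonded to N6; N6 carries a methyl group and O1, with the formal plus charge on N6 and the formal minus charge on O1. On the imine, C9 carries two methyl groups and is double-bonded to N2, and N2 carries a cyanomethyl group, whose cyano group stands one carbon away from N2. As drawn, from left to right, this step is a 1,3-dipolar cycloaddition of a nitrone to an imine. Two bonds form: C7-N2 joins the carbon end of the nitrone to the imine nitrogen, and O1-C9 joins the nitrone oxygen to the imine carbon. C7-N6 drops to a single bond, and N2-C9 drops to a single bond. At the saddle point the reacting atoms C7, N6, O1, C9 and N2 form a ring of five atoms, exo in shape. The product is a neutral ring with the formal charges gone: C9 now bears O1 and N2 beside its two methyl groups, and C7 is a stereocentre, carrying its hydrogen and methyl group beside N6 and N2. The two barriers are taken from the separated molecules; one level serves throughout, B3LYP-D3(BJ)/def2-SVP, for geometries and harmonic frequencies too; free energies are for ideal gases at 1 atm each, 298.15 K; in this class two molecules meet at the saddle point. To the electronic barrier are added the changes in zero-point energy and thermal enthalpy and the entropy term, which is minus the temperature times the change in entropy. This step shows 13.0 kcal/mol as electronic barrier and 29.5 kcal/mol in free energy, hence a correction of +16.5 kcal/mol. Taken alone the entropy term amounts to +15.6 kcal/mol; joining two freely moving molecules into one unit at the saddle point trades translation and rotation for vibration. Over 65 counted steps of the class: a median correction of +15.0 kcal/mol, +14.4 kcal/mol to +15.8 kcal/mol for four in five; this step's correction lies over that range. The electronic barrier of a further step, raised by 15.0 kcal/mol, estimates the barrier in free energy; the margin, 0.8 kcal/mol, was enough for at least four in five counted steps. The rule's answer for this step is 28.0 kcal/mol, the calculated barrier 29.5 kcal/mol; they part by 1.5 kcal/mol: outside the margin.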